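`CC/[CH:3]=[N+:7](/C)[O-:8].CS(=O)(=O)/[CH:1]=[CH:5]/C`

Five atoms make up the ring in which the bonds change: C3, N7, O8, C1 and C5. The step as drawn is `CC/[CH:3]=[N+:7](/C)[O-:8].CS(=O)(=O)/[CH:1]=[CH:5]/C>>CC[C@@H:3]1[N:7](C)[O:8][C@@H:1](S(C)(=O)=O)[C@@H:5]1C`. On the left, C3 is double-bonded to N7, and N7 carries O8 with its negative formal charge. In the other partner, C1 carries the methylsulfonyl group and is double-bonded to C5, which carries a methyl group. As drawn, from left to right, this step is a 1,3-dipolar cycloaddition of a nitrone to an alkene. Reading the two sides against each other, C3-C5 forms and O8-C1 forms. C3-N7 drops to a single bond, and C5-C1 drops to a single bond. The saddle point between the two sides is the endo one, with methylsulfonyl as the reference group.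

What is one height for this step worth? A careful reader asks what has to be known before accepting it. Which kind of energy is meant? From which zero is it counted? At which level, and in which medium? As the convention for what comes next, unless something else is named, an energy here is an electronic energy at ωB97M-V/def2-TZVP on geometries from B3LYP-D3(BJ)/def2-SVP in the gas phase and a barrier is counted from the separated molecules. The calculation finds a barrier of 12.9 kcal/mol at ωB97M-V/def2-TZVP//B3LYP-D3(BJ)/def2-SVP in the gas phase, in electronic energy, above the separated molecules.

From where else can the count start? The two partners also form a complex, a minimum at the reactant end of the path. The same saddle point has a barrier of 21.8 kcal/mol at ωB97M-V/def2-TZVP//B3LYP-D3(BJ)/def2-SVP in the gas phase, in electronic energy, above the complex of the two partners. How far apart do the two zeros lie at the level of the geometries themselves? Counted from the complex of the two partners the barrier in electronic energy at B3LYP-D3(BJ)/def2-SVP in the gas phase is 14.1 kcal/mol higher than counted from the separated molecules. Keep basis-set superposition in mind: with a double-zeta basis, partners that sit close use each other's basis functions, so the complex and the saddle point both come out a few kcal/mol too low relative to the separated molecules.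

Does the height also depend on the method? Testing that means holding the structures fixed and changing only the way their energies are obtained. Level after level on the same structures (the saddle point and the minima on both sides, from B3LYP-D3(BJ)/def2-SVP), the barrier in electronic energy above the separated molecules in the gas phase reads 4.0 kcal/mol at B3LYP-D3(BJ)/def2-SVP, 14.0 kcal/mol at M06-2X/def2-TZVP, 3.0 kcal/mol at PBE0-D3(BJ)/def2-SVP, 11.6 kcal/mol at ωB97X-D/6-311+G(d,p) and 12.9 kcal/mol at ωB97M-V/def2-TZVP. What does each move away from the geometry's own level amount to? Going from B3LYP-D3(BJ)/def2-SVP to M06-2X/def2-TZVP//B3LYP-D3(BJ)/def2-SVP, in electronic energy in the gas phase, raises the barrier, counted from the separated molecules, by 10.0 kcal/mol. Next, going from B3LYP-D3(BJ)/def2-SVP to PBE0-D3(BJ)/def2-SVP//B3LYP-D3(BJ)/def2-SVP, in electronic energy in the gas phase, moves the barrier, counted from the separated molecules, by 1.0 kcal/mol: the two values count as about the same. Then, going from B3LYP-D3(BJ)/def2-SVP to ωB97X-D/6-311+G(d,p)//B3LYP-D3(BJ)/def2-SVP, in electronic energy in the gas phase, raises the barrier, counted from the separated molecules, by 7.6 kcal/mol.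

What remains is the surrounding medium. Does a continuum leave the height alone? Going from the gas phase to a conductor-like polarizable continuum model of acetonitrile at B3LYP-D3(BJ)/def2-SVP, in electronic energy, raises the barrier, counted from the separated molecules, by 5.4 kcal/mol, and going from the gas phase to the SMD (solvation model based on density) continuum model of acetonitrile at B3LYP-D3(BJ)/def2-SVP, in electronic energy, raises the barrier, counted from the separated molecules, by 4.7 kcal/mol. The second solvent goes through the same two kinds of model. Going from the gas phase to a conductor-like polarizable continuum model of toluene at B3LYP-D3(BJ)/def2-SVP, in electronic energy, raises the barrier, counted from the separated molecules, by 2.9 kcal/mol, and going from the gas phase to the SMD (solvation model based on density) continuum model of toluene at B3LYP-D3(BJ)/def2-SVP, in electronic energy, raises the barrier, counted from the separated molecules, by 3.0 kcal/mol.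

One question is left: where does the step lead once the ring has closed? The path ends with a reaction energy of -20.2 kcal/mol at B3LYP-D3(BJ)/def2-SVP in the gas phase, in electronic energy, between the minima at the two ends of the path. The step shows a reaction energy of -24.7 kcal/mol at ωB97M-V/def2-TZVP//B3LYP-D3(BJ)/def2-SVP in the gas phase, in electronic energy, between the minima at the two ends of the path.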